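I start with the structure, `O=[C:4]=[CH:6]N[CH:8]=[O:5]`. C4 is the central carbon of a ketene unit: an unlabelled oxygen on one side, C6 on the other. C6 carries one hydrogen and the nitrogen. That nitrogen links on to C8, the carbon of a formyl group, and O5 is its oxygen. So the ketene and the formyl group sit on the two sides of one nitrogen.

Now the product, `O=[C:4]1[O:5][CH:8]2N[CH:6]12`. C8-C6 forms. C4-O5 forms. C6-C4 drops to a single bond. C8-O5 drops to a single bond. The oxygen outside on C4 stays doubly bonded. C6, the nitrogen and C8 now make a ring of three atoms. C4, O5, C8 and C6 make a ring of four atoms in the bicycle. The two rings share C8-C6.

At the saddle point the reacting atoms form a ring of four atoms. I commit to that as the step: one saddle point between two minima.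

Next I need an energy, and a convention for it. Here, what follows is electronic energy at B3LYP-D3(BJ)/def2-SVP in the gas phase wherever nothing else is named, with each barrier counted from the minimum at the reactant end of the path.

How high is the climb at the geometry's own level? The calculation finds a 49.7 kcal/mol barrier in electronic energy above the minimum at the reactant end of the path at B3LYP-D3(BJ)/def2-SVP in the gas phase. And where does the product minimum lie? I get a 28.6 kcal/mol reaction energy in electronic energy between the minima at the two ends of the path at B3LYP-D3(BJ)/def2-SVP in the gas phase.

What do the other levels say on the same optimised structures? I take the sibling of the geometry's level as the next one. It yields a 49.9 kcal/mol barrier in electronic energy above the minimum at the reactant end of the path at B3LYP/def2-SVP//B3LYP-D3(BJ)/def2-SVP in the gas phase. As for the shift, set against B3LYP-D3(BJ)/def2-SVP, B3LYP/def2-SVP//B3LYP-D3(BJ)/def2-SVP moves the barrier, counted from the minimum at the reactant end of the path, by 0.2 kcal/mol, which counts as about the same, both in electronic energy in the gas phase. For the product side it has a 28.6 kcal/mol reaction energy in electronic energy between the minima at the two ends of the path at B3LYP/def2-SVP//B3LYP-D3(BJ)/def2-SVP in the gas phase.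

On to the next name. This single point returns a 45.7 kcal/mol barrier in electronic energy above the minimum at the reactant end of the path at M06-2X/def2-TZVP//B3LYP-D3(BJ)/def2-SVP in the gas phase. In the comparison, set against B3LYP-D3(BJ)/def2-SVP, M06-2X/def2-TZVP//B3LYP-D3(BJ)/def2-SVP lowers the barrier, counted from the minimum at the reactant end of the path, by 3.9 kcal/mol, both in electronic energy in the gas phase. The two ends of the path are separated by a 21.2 kcal/mol reaction energy in electronic energy between the minima at the two ends of the path at M06-2X/def2-TZVP//B3LYP-D3(BJ)/def2-SVP in the gas phase.

One name remains. Here I find a 45.4 kcal/mol barrier in electronic energy above the minimum at the reactant end of the path at ωB97M-V/def2-TZVP//B3LYP-D3(BJ)/def2-SVP in the gas phase. The product end comes with a 21.9 kcal/mol reaction energy in electronic energy between the minima at the two ends of the path at ωB97M-V/def2-TZVP//B3LYP-D3(BJ)/def2-SVP in the gas phase. And the shift: set against B3LYP-D3(BJ)/def2-SVP, ωB97M-V/def2-TZVP//B3LYP-D3(BJ)/def2-SVP lowers the barrier, counted from the minimum at the reactant end of the path, by 4.3 kcal/mol, both in electronic energy in the gas phase.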